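Stand at the reactant end of the path, with every bond as it is drawn on the left of this reaction: `CCC(=O)[N-:9][N+:1](C)=[CH2:5].CO[C:6]#[C:7]C>>CCC(=O)[N:9]1[N:1](C)[CH2:5][C:6](OC)=[C:7]1C`.

Read the left-hand molecule atom by atom. N9 carries the propanoyl group and a negative formal charge. N1, bonded to N9, carries a methyl group and a positive formal charge, and it is doubly bonded to the methylene carbon C5. Now take the other molecule. C6 and C7 are joined by a triple bond; C6 bears the methoxy group and C7 a methyl group.

As drawn, from left to right, this step is a 1,3-dipolar cycloaddition of an azomethine imine to an alkyne.

What must change? On the right you find C5 bonded to C6 and N9 bonded to C7, so C5-C6 forms and N9-C7 forms. The product holds a five-membered ring. Go round it from N9 and you pass N1, C5, C6 and C7, and then return to N9. You can also see that C5-N1 is drawn double on the left and single on the right, while C6-C7 is drawn triple on the left and double on the right. On the right, N9 and N1 carry no formal charge, C6 keeps its methoxy group, C7 its methyl group and N9 its propanoyl group.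

You need two conventions for the walk along the path. Unless something else is named, barriers are counted from the complex of the two partners and given in electronic energy, in the gas phase, at B3LYP-D3(BJ)/def2-SVP. By bond order is meant the Wiberg bond order in the IAO basis.

Now keep your eye on the pairs C5 and C6, N9 and C7: the point at 2% of the stretch of the path in which the bonds change has an electronic energy at B3LYP-D3(BJ)/def2-SVP in the gas phase of 7.5 kcal/mol above the complex of the two partners, with 2.58 Å for C5-C6 (bond order 0.07), 2.77 Å for N9-C7 (0.05).

Where does the transition state lie? The transition state lies at 28% of the stretch of the path in which the bonds change. How far have the two forming bonds come at that saddle point? At the transition state the two forming bonds stand, on average, at 25% of their change in bond order; under 40% counts as early and over 60% as late, so it is early; the per cent of the stretch measures something else, the place on the way. And how high is it? The calculation gives a 12.2 kcal/mol barrier above the complex of the two partners, in electronic energy at B3LYP-D3(BJ)/def2-SVP in the gas phase. Right beside it stands a 16.3 kcal/mol barrier above the complex of the two partners, in electronic energy at ωB97M-V/def2-TZVP//B3LYP-D3(BJ)/def2-SVP in the gas phase.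

Look again at C5-C6 and N9-C7: the point at 50% of the stretch of the path in which the bonds change has an electronic energy at B3LYP-D3(BJ)/def2-SVP in the gas phase of 1.7 kcal/mol above the complex of the two partners, with 1.65 Å for C5-C6 (bond order 0.80), 2.39 Å for N9-C7 (0.42).

From the point at 50% of that stretch the energy has 59.4 kcal/mol yet to fall to the minimum at the product end of the path. For the whole path the calculation finds a -57.7 kcal/mol reaction energy between the minima at the two ends of the path, in electronic energy at B3LYP-D3(BJ)/def2-SVP in the gas phase.

Do the two new bonds change together or one after the other? Along the path N9-C7 lags behind C5-C6. C5-C6 is half changed at 35% of the stretch of the path in which the bonds change, and N9-C7 is half changed at 61% of that stretch. The path runs in one stage.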